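On seeing the structures, the forecaster thought of a dipolar cycloaddition in which a three-atom unit adds across a triple bond. The drawn reaction is `COC(=O)[N-:9][N+:3](C)=[CH2:1].CC[C:2]#[C:7]C>>CC[C:2]1=[C:7](C)[CH2:1][N:3](C)[N:9]1C(=O)OC`. To name the two molecules, partner A is `[CH2:1]=[N+:3](C)[N-:9]C(=O)OC`, which bears C1, N3 and N9, and partner B is `C[C:7]#[C:2]CC`, which bears C2 and C7. In partner A the methylene carbon C1 is doubly bonded to the positively charged N3, which carries a methyl group. N3 is in turn bonded to the negatively charged N9, and N9 carries the ester group. In partner B the triple bond joins C2, which bears an ethyl group, and C7, which bears a methyl group. C1-C7 forms and N9-C2 forms, so a ring closes. The product `CCC1=C(C)CN(C)N1C(=O)OC` is a five-membered ring made of three carbon atoms and two nitrogen atoms.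

The forecaster reasoned that the ester group would spread the negative charge of N9 into its carbonyl group, and that N9 should therefore be a weak nucleophile. The alkyne was thought to be rich in electrons, since it bears only alkyl groups. The forecaster concluded that the main interaction should run from the filled orbital of the triple bond to the iminium carbon C1. It expected C1-C7 to be the shorter of the two new contacts at the transition state, and it expected N9-C2 to stay longer. The forecaster judged neither molecule to be strongly activated, so the barrier should lie in the upper range for additions of this kind. The forecaster argued that the large release of energy would pull the transition state toward the reactants, but it reasoned that the advanced carbon-carbon contact would offset this. Its guess for the position of the transition state would therefore be central.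

The calculation starts with the geometry of the saddle point. As to the course of the reaction, the path runs in one stage. The optimised structure has a C1-C7 distance of 2.20 Å at the transition state. The forecast of 2.15 Å for C1-C7 came out 0.05 Å too short, which counts as a hit. At the other end of the dipole the same structure shows an N9-C2 distance of 2.37 Å. For this contact, the forecast of 2.45 Å for N9-C2 came out 0.08 Å too long, which counts as a hit. For reference, the finished ring has a C1-C7 distance of 1.52 Å at the product end of the path and an N9-C2 distance of 1.43 Å.

The frontier orbitals of the separate molecules come next. The computed orbital energies include the HOMO of partner B at -6.7 eV at B3LYP-D3(BJ)/def2-SVP and the LUMO of partner A at -1.6 eV at B3LYP-D3(BJ)/def2-SVP. Set against the opposite pairing, the gap from the HOMO of partner B to the LUMO of partner A at B3LYP-D3(BJ)/def2-SVP, 5.1 eV, is smaller than the gap from the HOMO of partner A to the LUMO of partner B at B3LYP-D3(BJ)/def2-SVP, 7.3 eV. A convention is needed before the bonds are weighed: bond orders are Wiberg bond orders in the IAO basis and charges are IAO charges, at B3LYP-D3(BJ)/def2-SVP. In terms of charge flow between the two molecules, partner A has taken up 0.03 e of charge at the transition state.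

How high is the saddle point? A second convention applies here: unless something else is named, an energy here is an enthalpy at PBE0-D3(BJ)/def2-TZVP on geometries from B3LYP-D3(BJ)/def2-SVP in the gas phase, and a barrier is counted from the separated molecules. The whole reaction has a reaction energy in enthalpy between the separate, relaxed molecules of the two sides at PBE0-D3(BJ)/def2-TZVP//B3LYP-D3(BJ)/def2-SVP in the gas phase that comes to -64.4 kcal/mol. The approach of the two molecules meets a 7.4 kcal/mol barrier in enthalpy above the separated molecules at PBE0-D3(BJ)/def2-TZVP//B3LYP-D3(BJ)/def2-SVP in the gas phase. The blind forecast of 20.0 kcal/mol for the barrier in enthalpy above the separated molecules at PBE0-D3(BJ)/def2-TZVP//B3LYP-D3(BJ)/def2-SVP in the gas phase came out 12.6 kcal/mol too high.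

How far have the bonds come at that point? For the carbon-carbon contact, C1-C7 has made 31% of its change in bond order at the transition state, and for the nitrogen-carbon contact, N9-C2 has made 21% of its change in bond order. On average the two forming bonds stand at 26% of their change in bond order. The two bonds that give up bond order are described by a bond order of 1.43 for C1-N3 and a bond order of 2.46 for C7-C2. The evenness of all these changes is expressed by a synchronicity of 0.80 at the transition state. On the position of the saddle point along the path, the blind forecast that the transition state would be central does not hold: this is an early transition state.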